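The methoxymethyl member is `CC[C:6]#[N+:3][CH2-:1].COC[C:8]#[N:2]>>CC[C:6]1=[N:3][CH2:1][N:2]=[C:8]1COC`, the 3-chlorophenyl member `CC[C:6]#[N+:3][CH2-:1].Clc1cccc([C:8]#[N:2])c1>>CC[C:6]1=[N:3][CH2:1][N:2]=[C:8]1c1cccc(Cl)c1`. The pair shown is made of two reactions of a single class: from left to right as drawn, a 1,3-dipolar cycloaddition of a nitrile ylide to a cyano group each time.

Same in both: the left-hand side holds two separate molecules, and one of them is the identical nitrile ylide, `CC[C:6]#[N+:3][CH2-:1]`, with an ethyl group on C6, a triple bond from C6 to N3, a formal plus charge on N3 and a formal minus charge on the methylene carbon C1. The second molecule carries the cyano group, C8-N2, drawn as a triple bond. In the methoxymethyl member that molecule is `COC[C:8]#[N:2]`, in the 3-chlorophenyl member `Clc1cccc([C:8]#[N:2])c1`. The right-hand side is one neutral molecule with a five-membered ring. That ring runs C6, N3, C1, N2, C8 and back to C6. Two bonds form in both reactions: C6-C8 and C1-N2. As drawn, no bond breaks. C8-N2 is a double bond on the right-hand side, the carbon-nitrogen triple bond of the ylide is a double bond there too, and the formal charges are gone. The one group that changes is the group on C8: a methoxymethyl group in the methoxymethyl member, a 3-chlorophenyl group in the 3-chlorophenyl member. On both sides it sits directly on C8, an atom whose bonds change. The oxygen of the methoxymethyl group stands two bonds from C8, the chlorine of the 3-chlorophenyl group four bonds.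

The reaction energies compared come from the single level B3LYP-D3(BJ)/def2-SVP, for the gas phase; one definition serves both members: right-hand side less left-hand side, taken between the separate, relaxed molecules of the two sides; a difference of 1.0 kcal/mol or less is too close to call; above that, the lower reaction energy is the more negative or less positive one; the four numbers rest on the structures optimised at B3LYP-D3(BJ)/def2-SVP, on which the harmonic frequencies are computed at the same level; each free energy is that of ideal gases at 1 atm and 298.15 K; both reactions join two molecules into one; the entropy lost with the free motion of two molecules enters only the free energy, with a plus sign. The reaction energies in electronic energy are -64.5 kcal/mol (the methoxymethyl member) and -63.3 kcal/mol (the 3-chlorophenyl member), so that the methoxymethyl member lies 1.2 kcal/mol lower. In free energy the methoxymethyl member shows a reaction energy of -46.0 kcal/mol, the 3-chlorophenyl member one of -44.2 kcal/mol, so that the methoxymethyl member lies 1.8 kcal/mol lower. The difference, the 3-chlorophenyl member's reaction energy less the methoxymethyl member's, is itself a reaction energy: that of a formal exchange, the 3-chlorophenyl member's reaction run forwards and the methoxymethyl member's run backwards. The step from electronic energy to free energy changes the reaction energy of the methoxymethyl member by +18.5 kcal/mol and that of the 3-chlorophenyl member by +19.1 kcal/mol; the difference between the two changes by 0.6 kcal/mol, from +1.2 kcal/mol to +1.8 kcal/mol. The count for this class covers 38 pairs built from 30 reactions: the median sizes are 18.7 kcal/mol for the shift of a reaction energy and 0.7 kcal/mol for the change of a difference; in eight pairs out of ten the change stays at 1.4 kcal/mol or less; a lower member is named in electronic energy in 27 pairs; in free energy that member stays lower in 24, gives way in 1, and the call is too close in 2; this pair was itself counted. If the pair is a new one of this class, carry the difference in electronic energy over unchanged; eight times out of ten the difference in free energy lies within 1.4 kcal/mol of that; in 24 of the 27 ranked pairs the lower member stays the same; single reaction energies are shifted at least twice as much, 18.7 kcal/mol against 0.7 kcal/mol in the median; the 1.4 kcal/mol reflects how the differences scatter, not how accurate the harmonic treatment is. In this pair the difference changes by 0.6 kcal/mol, within the rule's 1.4 kcal/mol; and the methoxymethyl member keeps the lower reaction energy from electronic energy to free energy.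

How often such an estimate holds was counted on some computed cases of the class; for further cases it may hold less often.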